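The problem as it is set: for `C=[C:1]([CH:9]=O)/[C:8](N)=[CH:6]\C>>C=[C:1]=[C:8](N)[C@@H:6](C)[CH:9]=O`, how high is the barrier, and which bond, C9-C6 or C1-C9, is further along at the transition state? The convention for the answer: unless something else is named, an energy here is an electronic energy at B3LYP-D3/TZVP in the gas phase, and a barrier is counted from the reactant as the data set optimised it on its own. The energies are the RGD1 data set's own, at B3LYP-D3/TZVP; the set assigned the saddle point to this reaction with a trained classifier and reports no path followed from it at a DFT level; bond orders and charges are ours, at B3LYP-D3(BJ)/def2-SVP on the data set's geometries.

I read the structures. In the reactant, C9 is the formyl carbon and it is bonded to C1. C1 also carries a terminal methylene group by a double bond, and it is bonded to C8. C8 bears the amino group and is doubly bonded to C6. C6 bears a methyl group. In the product, C9 is bonded to C6.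

I list the bonds. C9-C6 forms. C1-C9 breaks. C8-C6 drops to a single bond. C8-C1 rises to a double bond. C1 keeps its methylene double bond, so in the product it is the middle carbon of an allene. The formyl group changes its place from one end of the unit C1, C8, C6 to the other. The reacting atoms C1, C8, C6 and C9 form a ring of four atoms at the transition state. I commit to that.

How long are C9-C6 and C1-C9 at the saddle point? The forecaster reasoned that C1-C9 would be stretched beyond a normal single bond. It thought that C9-C6 would be longer still, since it expected bond breaking to be more advanced than bond making in a shift whose product should lie above the reactant. I look at the saddle point itself, and it shows lengths of 1.74 Å for C9-C6 and 1.73 Å for C1-C9 at the transition state. On the forming bond, the forecast of 2.20 Å for C9-C6 came out 0.46 Å too long. On the breaking bond, the forecast of 2.10 Å for C1-C9 came out 0.37 Å too long.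

Which bond is further along? I need a measure: by bond order is meant the Wiberg bond order in the IAO basis, by charge the IAO charge, at B3LYP-D3(BJ)/def2-SVP on the data set's geometries. The calculation gives a C9-C6 bond order of 0.70 at the transition state and a C1-C9 bond order of 0.68. On how far each has come: C9-C6 stands at 73% of its change in bond order, and C1-C9 stands at 34% of its change in bond order. That answers the second question: at the transition state, C9-C6 is further along than C1-C9. The forecaster's guess that bond breaking would be more advanced than bond making did not hold. The carbon unit is my next check, and the calculation gives a C8-C1 bond order of 1.18 at the transition state and a C8-C6 bond order of 1.08.

Now the height. The forecaster argued that the amino group on C8 would push its lone pair toward C1 and C6 and make the transition state polar. It reasoned that this push and pull should bring the barrier below that of an unsubstituted acyl shift. It thought that the carbonyl group would let C9 interact with both termini at once. Against this, the forecaster held that giving up a conjugated diene for an allene and a lone aldehyde would cost energy. For the climb the calculation gives a barrier of 55.9 kcal/mol in electronic energy at B3LYP-D3/TZVP in the gas phase (above the reactant as the data set optimised it on its own). The verdict: the blind forecast of 34.0 kcal/mol for the barrier in electronic energy at B3LYP-D3/TZVP in the gas phase (above the reactant as the data set optimised it on its own) came out 21.9 kcal/mol too low.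

I complete the energy picture with the two sides. The calculation gives a reaction energy of 14.8 kcal/mol in electronic energy at B3LYP-D3/TZVP in the gas phase (between the molecules of the two sides, each as the data set optimised it on its own). For the back reaction it gives a 41.1 kcal/mol reverse barrier in electronic energy at B3LYP-D3/TZVP in the gas phase (above the product as the data set optimised it on its own).

In short: a barrier of 55.9 kcal/mol in electronic energy at B3LYP-D3/TZVP in the gas phase (above the reactant as the data set optimised it on its own); C9-C6 further along than C1-C9 at the transition state.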